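A: In `C[C@@H:7]1[C:4](=O)[CH:1]=[C:5]1Cl>>C/[CH:7]=[C:5](/Cl)[CH:1]=[C:4]=O`, one bond has to break and none has to form: C4-C7 breaks.

B: Where does that bond sit in the reactant?

A: The reactant `C[C@@H:7]1[C:4](=O)[CH:1]=[C:5]1Cl` is a four-membered ring with one carbon-carbon double bond and a ketone carbonyl. C4 is the carbonyl carbon. C7 is the saturated ring carbon, it bears the methyl group and one hydrogen, and it is a stereocentre. C1 bears a hydrogen, C5 bears the chlorine, and C1-C5 is the ring double bond as drawn.

B: Then C4 and C7 are neighbours, and the cut separates the carbonyl carbon from the stereocentre. What becomes of the other three ring bonds?

A: All three stay, and each changes its order. C4-C1 rises to a double bond. C5-C7 rises to a double bond. C1-C5 drops to a single bond.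

B: Do the electron pairs balance on the drawn structures?

A: They do. C4-C7 gives up its one pair, C1-C5 keeps one of its two pairs, and C4-C1 and C5-C7 each take on a second pair.

B: And what stands at the end?

A: The product `C/[CH:7]=[C:5](/Cl)[CH:1]=[C:4]=O` is an open chain, a vinylketene. C4 now carries two double bonds, one to C1 and one to its oxygen. C7 has become an alkene carbon with its methyl group and its hydrogen, and the stereocentre is gone. The methyl group and the chlorine are drawn trans across the C5-C7 double bond.

B: How high is the barrier to this opening, and how far does it differ from one setting to the next?

A: Each number in a solvent rests on single points at the gas-phase geometries, in electronic energy at B3LYP-D3(BJ)/def2-SVP, and is set against the gas phase; the barrier is counted from the minimum at the reactant end of the path; up to 0.5 kcal/mol counts as about the same. In the calculation, the ring opening has a barrier of 26.7 kcal/mol in the gas phase.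

B: With the conductor-like model, acetonitrile raises the barrier by 1.7 kcal/mol; toluene raises it by 0.9 kcal/mol.

A: With SMD, acetonitrile raises the barrier by 1.9 kcal/mol; toluene raises it by 1.3 kcal/mol.

B: Which of the two continuum models is used, the conductor-like one or SMD, moves the barrier by no more than 0.5 kcal/mol for either solvent.

A: By charge is meant the IAO charge. The labelled atoms are C1, C4, C5 and C7 as drawn, the carbons of the reactant's ring, and at them C4-C7 breaks, C4-C1 and C5-C7 rise to double bonds and C1-C5 drops to a single bond.

B: At the transition state the labelled atoms bear 0.20 e more charge, signs aside, than at the reactant end of the path. In every 100 steps computed alike whose labelled atoms bear over 0.10 e more charge, signs aside, at the transition state, acetonitrile in the conductor-like model lowers the barrier in 73, raises it in 7 and leaves it about the same in 20: this step belongs to the 7 with the higher barrier; in SMD acetonitrile raises this step's barrier.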